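`C1C[C:1](=[CH2:7])[C:8]1=[CH2:2].Fc1cc(F)cc([CH:5]=[O:9])c1`

What do the drawn structures actually say, before any energy enters? C1 and C8 are neighbouring carbons of a four-membered ring, and each carries an exocyclic methylene end: C7 sits on C1, and C2 sits on C8. The aldehyde carbon C5 carries a hydrogen, the oxygen O9 and a benzene ring with fluorine at both meta positions. The step as drawn is `C1C[C:1](=[CH2:7])[C:8]1=[CH2:2].Fc1cc(F)cc([CH:5]=[O:9])c1>>Fc1cc(F)cc([C@@H:5]2[CH2:2][C:8]3=[C:1](CC3)[CH2:7][O:9]2)c1`. As drawn, from left to right, this step is a hetero-Diels-Alder reaction of a diene with a heterodienophile.

What has to change? C2-C5 forms and C7-O9 forms, and a six-membered ring closes through C5, C2, C8, C1, C7 and O9. C8-C1 rises to a double bond, while C2-C8, C1-C7 and C5-O9 each drop to a single bond. The four-membered ring stays in the product.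

How high is the saddle point between these two ends? From where is that height to be taken, and does the figure stay put when the method or the surroundings change? A barrier means nothing until its terms are named. Unless something else is named, an energy here is an electronic energy at ωB97M-V/def2-TZVP on geometries from B3LYP-D3(BJ)/def2-SVP in the gas phase and a barrier is counted from the separated molecules. On those terms, the step faces a barrier that comes to 25.3 kcal/mol in electronic energy above the separated molecules at ωB97M-V/def2-TZVP//B3LYP-D3(BJ)/def2-SVP in the gas phase.

Is the separated pair the only place to start counting? The two partners also form a complex, a minimum of its own. The same saddle point carries a barrier that comes to 31.3 kcal/mol in electronic energy above the complex of the two partners at ωB97M-V/def2-TZVP//B3LYP-D3(BJ)/def2-SVP in the gas phase. How far apart do the two zeros lie at the level that produced the geometries? Counted from the complex of the two partners the barrier in electronic energy at B3LYP-D3(BJ)/def2-SVP in the gas phase is 8.0 kcal/mol higher than counted from the separated molecules. One caution: in a basis of this size each partner borrows the other's basis functions once the two are close, which lowers the complex and the transition state by a few kcal/mol against the separated molecules (basis-set superposition).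

What, then, does the height owe to the method? The geometries can be held fixed while only the energy is evaluated anew. On the geometries optimised at B3LYP-D3(BJ)/def2-SVP, the saddle point's and those of the minima on both sides, the barrier in electronic energy above the separated molecules in the gas phase comes to 20.4 kcal/mol at B3LYP-D3(BJ)/def2-SVP, 19.6 kcal/mol at B3LYP-D3(BJ)/6-31G(d), 17.7 kcal/mol at PBE0-D3(BJ)/def2-SVP, 25.0 kcal/mol at ωB97X-D/6-311+G(d,p) and 25.3 kcal/mol at ωB97M-V/def2-TZVP.

Each of these needs a reference, and the level behind the geometries can serve. Start with the same functional in another basis set. With B3LYP-D3(BJ)/def2-SVP as the reference, B3LYP-D3(BJ)/6-31G(d)//B3LYP-D3(BJ)/def2-SVP moves the barrier, counted from the separated molecules, by no more than 0.8 kcal/mol, in electronic energy in the gas phase: the two values count as about the same. Another functional in the same basis set comes next. With B3LYP-D3(BJ)/def2-SVP as the reference, PBE0-D3(BJ)/def2-SVP//B3LYP-D3(BJ)/def2-SVP gives a barrier, counted from the separated molecules, that is 2.7 kcal/mol lower, in electronic energy in the gas phase. The last comparison changes both functional and basis set. With B3LYP-D3(BJ)/def2-SVP as the reference, ωB97X-D/6-311+G(d,p)//B3LYP-D3(BJ)/def2-SVP gives a barrier, counted from the separated molecules, that is 4.6 kcal/mol higher, in electronic energy in the gas phase.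

Does a continuum around the molecules move the saddle point? Two models of one solvent come first. Going from the gas phase to a conductor-like polarizable continuum model of toluene at B3LYP-D3(BJ)/def2-SVP, in electronic energy, moves the barrier, counted from the separated molecules, by 0.6 kcal/mol: the two values count as about the same. Going from the gas phase to the SMD (solvation model based on density) continuum model of toluene at B3LYP-D3(BJ)/def2-SVP, in electronic energy, moves the barrier, counted from the separated molecules, by 0.5 kcal/mol: the two values count as about the same. A second solvent remains to be checked. Going from the gas phase to the SMD (solvation model based on density) continuum model of acetonitrile at B3LYP-D3(BJ)/def2-SVP, in electronic energy, moves the barrier, counted from the separated molecules, by 0.7 kcal/mol: the two values count as about the same.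

Where does the step lead once the saddle point is passed? The step has a reaction energy that comes to -15.8 kcal/mol in electronic energy between the minima at the two ends of the path at ωB97M-V/def2-TZVP//B3LYP-D3(BJ)/def2-SVP in the gas phase. The path shows a reaction energy that comes to -11.0 kcal/mol in electronic energy between the minima at the two ends of the path at B3LYP-D3(BJ)/def2-SVP in the gas phase. The path computed for this step runs through the exo saddle point, though the endo one is lower in energy.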